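Which bonds have to be made and which have to be broken in `Clc1cccc([CH2:2][C:4][Cl:9])c1>>Clc1cccc(/[CH:2]=[CH:4]\[Cl:9])c1`? H2-C4 has to form, and H2-C2 has to break. As drawn, from left to right, this step is a 1,2-shift of hydrogen in a singlet carbene.

Let us take the reactant atom by atom, and you can follow along on the drawing. What is C4? It is the carbene carbon: as drawn it has two neighbours, C2 and Cl9, and it carries no hydrogen. And C2? That is a saturated carbon with four neighbours: C4, H2, a second hydrogen that carries no label, and one carbon of the benzene ring. So the reacting pair is a carbon with two hydrogens joined to a carbon with none.

What else is on the molecule? The ring bears a second chlorine, which has no label, at the meta position relative to the ring carbon that holds C2. You will find that ring and its chlorine drawn identically on both sides of the arrow. The molecule is neutral, and the drawing puts no formal charge on any atom. Cl9 stands on C4 in both structures.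

Now, what is new in the product? H2 has left C2 and sits on C4, and C2-C4 rises to a double bond. C2 now bears the ring and the unnamed hydrogen, while C4 bears the former H2 and Cl9. As drawn, Cl9 and the ring stand cis to each other across that new double bond.

On geometries from B3LYP-D3(BJ)/def2-SVP throughout: electronic energies in the gas phase, with barriers from the reactant at its lowest located minimum. +0.5 kcal/mol: by so much this step's barrier moves from B3LYP/def2-SVP, 9.4 kcal/mol, to B3LYP-D3(BJ)/def2-SVP, 9.9 kcal/mol. Its class, 117 steps computed alike, has a median of +0.3 kcal/mol for that change, with eight of ten from 0.0 kcal/mol to +1.3 kcal/mol: this step lies inside that span. The class's median move, +0.3 kcal/mol, is small: what counts on a next step of this class computed alike is the allowance: the barrier at B3LYP/def2-SVP with the median added came within 1.0 kcal/mol of the barrier at B3LYP-D3(BJ)/def2-SVP in eight of ten or more of these steps. For this step too the sum came within the allowance: 9.7 kcal/mol, 0.2 kcal/mol from its barrier at B3LYP-D3(BJ)/def2-SVP; taken as it is, the barrier at B3LYP/def2-SVP misses that at B3LYP-D3(BJ)/def2-SVP by 0.5 kcal/mol; this step is itself among the 117 steps counted.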